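How far apart are the barriers of this step in two kinds of calculation, and what do I allow for on a next step of the same kind?

Start with the groups on the reacting atoms in `[H]/N=[CH:2]/[C:6](C)=[C:9](/N)[NH:5]C>>[H]/N=[CH:2]/[NH:5]C.C[C:6]#[C:9]N`: a methyl group on C6, an amino group on C9 and a methyl group on N5. The bonds that change in this step: a carbon-nitrogen bond forms, a carbon-carbon bond breaks, a carbon-nitrogen bond breaks and a carbon-carbon double bond becomes a triple bond; the members of its class, steps that start from one molecule, drawn from a public data set and recomputed here, share this pattern. The class takes in which changing bonds share an atom and leaves out all else in a structure; in size the members go up to 10 non-hydrogen atoms.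

The reactant is one open-chain molecule. C6 and C9 are joined by a double bond, C6 also carries C2, and C9 also carries N5. C2 bears one hydrogen and a double bond to a nitrogen that has one hydrogen of its own, and N5 bears one hydrogen as well. In this step N5-C2 forms, while C6-C2 and N5-C9 break. At the saddle point the reacting atoms C2, C6, C9 and N5 form a ring of four atoms. Two molecules come out of the step. One has the new N5-C2 bond, with N5 now standing on C2. The other has a triple bond between C6 and C9, an open chain of carbon with nitrogen at one end.

Geometries from B3LYP-D3(BJ)/def2-SVP; on them electronic energies in the gas phase, barriers from the minimum at the reactant end of the path. The barrier of this step: 98.0 kcal/mol at B3LYP/def2-SVP; 98.6 kcal/mol at B3LYP-D3(BJ)/def2-SVP; the move, +0.6 kcal/mol. The class's own record, 56 steps computed alike: a median move of -0.1 kcal/mol, eight of ten from -1.1 kcal/mol to +0.5 kcal/mol: this step lies over the upper end of that span. The class's median move is small, -0.1 kcal/mol, so it is the allowance that counts; what carries over to a next step computed alike is the barrier at B3LYP/def2-SVP plus the class's median, with an allowance of 1.0 kcal/mol, as an estimate of the barrier at B3LYP-D3(BJ)/def2-SVP: of the steps counted, eight of ten or more bear that out. Left as it stands, this step's 98.0 kcal/mol at B3LYP/def2-SVP lies 0.6 kcal/mol from its barrier at B3LYP-D3(BJ)/def2-SVP; the sum with the median, 97.9 kcal/mol, is 0.7 kcal/mol off, within the allowance; here the barrier at B3LYP/def2-SVP taken as it is lies nearer than the sum; that allowance is the span's longer side from the median: a step can lie beyond the end nearer the median and within the allowance. This step belongs to the 56 steps counted.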